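Bonds to make and break in `O=[c:2]1[o:4][c:3](-c2ccc(F)cc2)[n:6][s:8]1>>O=[C:2]=[O:4].Fc1ccc([C:3]#[N+:6][S-:8])cc1`: C3-O4 and S8-C2 break, and the drawing has no new link between atoms that start apart. The step drawn here, read from left to right, is a loss of carbon dioxide from a 1,3,4-oxathiazol-2-one to a nitrile sulfide. The left side is one molecule, a five-membered ring running C2, O4, C3, N6, S8 and closing back on C2. C2 is a carbonyl carbon, its exocyclic oxygen drawn with a double bond. C3 carries a para-fluorophenyl group, the only substituent on the ring besides that oxygen. The right side is two molecules. Cutting C3-O4 and S8-C2 leaves two stretches of the old ring: C2 with O4, and C3 with N6 and S8. The short stretch, with the carbonyl oxygen on C2, is carbon dioxide. O4 is singly bonded to C2 in the ring, and in carbon dioxide C2-O4 rises to a double bond. The other stretch is the nitrile sulfide: C3-N6 is drawn there as a triple bond, and S8 is a terminal atom, bonded to N6 alone. Formal charges appear on this product, plus on N6 and minus on S8. The reactant is drawn with none, and carbon dioxide has none either.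

Geometries, harmonic frequencies and energies are all computed at B3LYP-D3(BJ)/def2-SVP in the gas phase; the class is one in which one molecule becomes two; for both reaction energies the reactant side's energy is taken off the product side's: a difference between the separate, relaxed molecules of the two sides; 298.15 K, every species an ideal gas at 1 atm. This step's reaction energy is 15.0 kcal/mol in electronic energy and 1.3 kcal/mol in free energy: a correction of -13.7 kcal/mol. One molecule ends as two, so vibration has turned into free motion: the entropy term alone comes to -12.4 kcal/mol; the rest of the correction, -1.3 kcal/mol, is zero-point energy and thermal enthalpy. Taking every class together, over 8,144 computed steps in which one molecule becomes two, none larger than 24 non-hydrogen atoms, around a median of -15.1 kcal/mol, four in five of the corrections lie from -17.1 kcal/mol to -13.3 kcal/mol; for a similar step of a class not counted here: take 15.1 kcal/mol off its electronic reaction energy; margin 2.0 kcal/mol. The margin is too narrow for some kinds of splitting, though, which take off about 18 kcal/mol. In this one class 261 steps are counted: median correction -14.0 kcal/mol, four fifths of them between -14.4 kcal/mol and -13.8 kcal/mol; this step's own correction lies over that range. The reaction energy in free energy of a further step of this class is estimated by its electronic reaction energy less 14.0 kcal/mol, the margin being 0.4 kcal/mol (how far that range reaches from its median); it is the correction's spread that the margin measures: how accurate the reaction energy is at this level is another matter. The coarser rule, worked on this step, gives -0.1 kcal/mol where the calculation has 1.3 kcal/mol: 1.4 kcal/mol apart, inside the coarser rule's margin of 2.0 kcal/mol. Worked with the class's median, 15.0 kcal/mol less 14.0 kcal/mol comes to 1.0 kcal/mol, 0.3 kcal/mol from the computed 1.3 kcal/mol, inside the class's margin of 0.4 kcal/mol; on this step the class's rule is the closer of the two; since the class's margin is the longer side of the class's range, a step beyond the end nearer the median can still lie inside that margin.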